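`Cl[C:9]([CH:7]=[C:3]=[O:5])=[O:6].FC(F)(F)[C:4](C(F)(F)F)=[O:2]`

Two trifluoromethyl groups sit on C4, the carbonyl carbon of `FC(F)(F)[C:4](C(F)(F)F)=[O:2]`, and the only other atom bonded to C4 is its doubly bonded oxygen O2. In `Cl[C:9]([CH:7]=[C:3]=[O:5])=[O:6]` a chlorine atom sits on C9, which also holds O6 by a double bond and is joined to C7. C7 carries one hydrogen and stands between C9 and C3. C3 is the carbon of the ketene unit that is doubly bonded to C7 on one side and to O5 on the other. The reaction as drawn is `Cl[C:9]([CH:7]=[C:3]=[O:5])=[O:6].FC(F)(F)[C:4](C(F)(F)F)=[O:2]>>FC(F)(F)[C:4]1(C(F)(F)F)[O:6][C:9](Cl)=[CH:7][C:3](=[O:5])[O:2]1`. The step drawn here, read from left to right, is a [4+2] cycloaddition of an alpha-oxoketene with a carbonyl compound to a 1,3-dioxin-4-one.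

Two bonds form in this step, and each joins one of the two molecules to the other. O6-C4 is a new bond from the oxygen of the acid chloride carbonyl to the ketone carbon that bears the two trifluoromethyl groups. C3-O2 is a new bond from the ketene carbon to the ketone oxygen. The product holds a six-membered ring. Four of its atoms come from the ketene and two from the ketone. Read around the ring, the atoms are C4, O6, C9, C7, C3 and O2.

As drawn, the step breaks no bond outright, and the remaining changes are changes of order. C9-C7 rises to a double bond. O6-C9 drops to a single bond. C7-C3 drops to a single bond. C4-O2 drops to a single bond. Between C3 and O5 the drawn structures show a double bond on each side of the arrow, and in the product this is the carbonyl group of the ring.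

The substituents stay where they stood. The chlorine atom remains on C9, which in the product is a ring carbon doubly bonded to C7 and singly bonded to O6. The hydrogen remains on C7. The two trifluoromethyl groups remain on C4, which in the product is a ring carbon flanked by O6 and O2. C3 in the product carries O5, O2 and C7.

A bond's progress is the share made of its change in Wiberg bond order from end to end of the path; the energies, electronic, in the gas phase, at B3LYP-D3(BJ)/def2-SVP, count from the complex of the two partners. This step's barrier is 7.8 kcal/mol and its reaction energy -13.9 kcal/mol. The saddle point has O6-C4 at 1.90 Å (bond order 0.35) and C3-O2 at 1.98 Å (bond order 0.27). The 136 steps of its class, computed alike, have a median of 24% for how far the two forming bonds have come at the saddle point, and eight of ten lie between 19% and 32%; here it is 33% on the mean: this step lies at the upper edge of that span, within a point of its end. Up to a reaction energy of -22.6 kcal/mol, their median, these steps make up the more downhill half, with saddle points at a median of 22%; the other half at 27%: in this class the bonds have come less far at the saddle points of the more downhill steps; this step is of the less downhill half. Taken class by class, 154 classes computed alike: the classes' saddle points lie at a median of 26% in the third with the most downhill median reaction energies (-108.0 kcal/mol to -35.0 kcal/mol), 39% in the middle third, 51% in the third at the uphill end (-10.0 kcal/mol to +38.3 kcal/mol); this step's class, at -22.6 kcal/mol, belongs to the middle third; for related steps textbooks know this direction, the more downhill the earlier the saddle point, as the Hammond postulate. In this step's class the bonds have come within 8 points of the class's median in eight of ten or more of the steps: so much to allow for on a next step of the class; less far the more downhill that next step is.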